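What can honestly be read from the drawing? In `C[C:8](N)(N)[CH2:3][OH:2]` the carbon C8 carries a methyl group and two amino groups. Its neighbour C3 is a methylene carbon bearing the hydroxyl group, with O2 as the oxygen and H2 as the hydrogen on it. The step as labelled is `C[C:8](N)(N)[CH2:3][OH:2]>>C[CH:8](N)N.[O:2]=[CH2:3]`. On the right stand two fragments, `C[CH:8](N)N` and formaldehyde, `[CH2:3]=[O:2]`. H2 has to move from O2 to C8. Four changes can be read off: C8-H2 forms, O2-H2 breaks, C8-C3 breaks, and C3-O2 rises to a double bond. The reacting atoms C8, C3, O2 and H2 form a ring of four atoms at the transition state.

What should such a step cost, and how should it run? From the structures one would expect a single concerted stage with no intermediate. The forecaster reasoned that four-center hydrogen transfers would be costly by nature. The forecaster argued that the carbon-carbon bond to be broken would be strong and that the carbonyl would only form fully beyond the transition state. The two amino groups should stabilize positive character developing on C8. The forecaster inferred that C8-C3 would therefore lengthen ahead of the hydrogen motion. That push should lower the barrier, yet the forecaster judged that the barrier would stay high. The forecaster reasoned that the carbon-carbon bond would be largely broken at the transition state, so a late transition state should result.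

Those are claims, and each one needs checking. Which energies and which bond measure are to be used for that? The level is B3LYP-D3(BJ)/def2-SVP in the gas phase and the energies are given in electronic energy, unless something else is named; a barrier is counted from the minimum at the reactant end of the path. Bond orders are Wiberg bond orders in the IAO basis.

What has to be known next is how far each bond has got while the energy climbs. The place to look is the hydrogen H2 and the bond from C8 to C3. At 26% of the stretch of the path in which the bonds change the electronic energy at B3LYP-D3(BJ)/def2-SVP in the gas phase is 84.0 kcal/mol above the minimum at the reactant end of the path, with C8-H2 at 1.58 Å (bond order 0.11), O2-H2 at 1.21 Å (0.43), C8-C3 at 2.06 Å (0.53).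

How high is the summit itself? The calculation finds an 88.2 kcal/mol barrier in electronic energy above the minimum at the reactant end of the path at B3LYP-D3(BJ)/def2-SVP in the gas phase. Beside it stands a 93.0 kcal/mol barrier in electronic energy above the minimum at the reactant end of the path at ωB97M-V/def2-TZVP//B3LYP-D3(BJ)/def2-SVP in the gas phase. The blind forecast of 62.0 kcal/mol for the barrier in electronic energy above the minimum at the reactant end of the path at B3LYP-D3(BJ)/def2-SVP in the gas phase lies 26.2 kcal/mol under the calculated value.

Where on the stretch does that summit stand? The transition state lies at 30% of the stretch of the path in which the bonds change. As for its position, the blind forecast that the transition state would be late does not hold: judged by how far the bond changes have come, the transition state is central.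

A careful reader now wants the timing: do the bonds change together or one after the other? Each bond has its own midpoint to inspect. O2-H2 is half changed at 26% of the stretch of the path in which the bonds change; C8-C3 is half changed at 28% of that stretch; C8-H2 is half changed at 37% of that stretch. The saddle point can be inspected as well. C8-C3 is further along than C8-H2 at the transition state, and at the transition state, C8-H2 is less advanced than O2-H2. On the sequence of events, the blind forecast that C8-C3 would change before C8-H2 along the path has the numbers leaning in its favour: they put C8-C3 ahead, though not by enough on every measure for a firm call.

How many stages does the path need? The forecast that the path would run in one stage holds: the path runs in one stage.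

What remains to ask is how the three bonds stand on the far side of the summit. Does the former H2 now sit on C8, and what is left of the bond from C8 to C3? At 73% of the stretch of the path in which the bonds change the electronic energy at B3LYP-D3(BJ)/def2-SVP in the gas phase is 39.2 kcal/mol above the minimum at the reactant end of the path, with C8-H2 at 1.09 Å (bond order 0.73), O2-H2 at 2.00 Å (0.00), C8-C3 at 2.51 Å (0.05). The point at 73% of that stretch is not the path's end: its energy stands 24.2 kcal/mol above the minimum at the product end of the path. The step has a reaction energy in electronic energy between the minima at the two ends of the path at B3LYP-D3(BJ)/def2-SVP in the gas phase that comes to 15.0 kcal/mol.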